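The bonds that have to be made and broken are named by their atom labels in the reaction as drawn: `O=[N+]([O-])c1ccc[c:8](-[c:2]2[n:9][o:5][c:3](=O)[o:7]2)c1>>O=[C:3]=[O:5].O=[N+]([O-])c1ccc[c:8]([N:9]=[C:2]=[O:7])c1`. As drawn, from left to right, this step is a loss of carbon dioxide from a dioxazolone to an isocyanate (the Lossen type). One bond forms, C8-N9, and three break: C8-C2, N9-O5 and C3-O7. C2-O7 and O5-C3 each rise to a double bond. The reactant is one neutral molecule with two rings, joined through C8-C2. The five-membered ring has the sequence C2, N9, O5, C3, O7, and O7 closes it onto C2. Each of its atoms has two ring neighbours, and C2 and C3 each carry one further substituent. On C2 this is the aryl ring, attached at C8. On C3 it is a carbonyl oxygen that has no label, and its bond to C3 stays unchanged across the arrow. N9, O5 and O7 carry no substituent. The aryl ring is a six-membered carbon ring. C8 is the ring carbon that bears the heterocycle, and its other two neighbours are unlabelled ring carbons. A nitro group stands meta to C8, on an unlabelled ring carbon, and its formal charges, plus on nitrogen and minus on one oxygen, appear unchanged on both sides. The right side of the arrow holds two molecules. In the isocyanate, C8 now bears N9 and the chain ends in O7, a terminal oxygen on C2. The carbon dioxide is built from C3, O5 and the unlabelled oxygen, with O5 now terminal on C3. Counted from the reactant at its lowest located minimum; in this class one molecule passes through the saddle point; all at B3LYP-D3(BJ)/def2-SVP in the gas phase, the geometries and harmonic frequencies too. Vibrations keep half a quantum each even at absolute zero: the zero-point energy; its change on the way to the saddle point goes into the barrier. In electronic energy 42.4 kcal/mol, with zero-point energy 39.2 kcal/mol: this reaction's correction comes to -3.2 kcal/mol. In the 233 reactions counted for this class the median correction is -3.2 kcal/mol, four in five from -3.3 kcal/mol to -3.0 kcal/mol. A margin of 0.2 kcal/mol around the electronic barrier less 3.2 kcal/mol took in at least four in five of these reactions: keep it for a further reaction. Here: 39.2 kcal/mol with the median correction, 39.2 kcal/mol by the calculation: 0.0 kcal/mol apart, inside the margin.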